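Trust the drawing and nothing else, to begin with. In `C=C/[CH:4]=[N+:1](/C)[O-:6]` the carbon C4 carries a vinyl group and one hydrogen. Its neighbour N1 carries a methyl group and the formal positive charge, and O6, bonded to N1, carries the formal negative charge. In `FC(F)(F)OC[C:2]#[CH:9]` C2 and C9 share the triple bond. C9 is the terminal carbon and carries one hydrogen. C2 carries a methylene group, and that methylene leads through an oxygen to a trifluoromethyl group. The trifluoromethyl group therefore stands two atoms away from C2, with the methylene and the oxygen in between.

The step as drawn is `C=C/[CH:4]=[N+:1](/C)[O-:6].FC(F)(F)OC[C:2]#[CH:9]>>C=C[C@@H:4]1[N:1](C)[O:6][C:2](COC(F)(F)F)=[CH:9]1`. The step drawn here, read from left to right, is a 1,3-dipolar cycloaddition of a nitrone to an alkyne.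

What must change can be counted from the drawing. Two bonds form: C4-C9 and O6-C2. C4-N1 drops to a single bond, and C2 and C9 end up joined by a double bond. The vinyl group on C4, the methyl group on N1 and the side chain on C2 are drawn unchanged on both sides. The product `C=C[C@H:4]1[CH:9]=[C:2](COC(F)(F)F)[O:6][N:1]1C` holds a ring of five atoms. Walk round it and you pass C4, N1, O6, C2 and C9. C4 now carries four different groups.

The drawing leaves three things open: where the top of the path lies, how far the new bonds have come there, and what the top costs. For the energies, unless something else is named, barriers are counted from the complex of the two partners and given in electronic energy, in the gas phase, at B3LYP-D3(BJ)/def2-SVP. For the bonds, by bond order is meant the Wiberg bond order in the IAO basis, by charge the IAO charge.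

Where, then, does the transition state lie? The transition state comes at 43% of the stretch of the path in which the bonds change. How far have the two forming bonds come there? At the transition state the two forming bonds stand, on average, at 33% of their change in bond order; under 40% counts as early and over 60% as late, so it is early; the per cent of the stretch measures something else, the place on the way. Along the path the bonds change in one stage.

How high is that transition state? The climb comes out as an 18.3 kcal/mol barrier in electronic energy above the complex of the two partners at B3LYP-D3(BJ)/def2-SVP in the gas phase. Next to it stands an 18.3 kcal/mol barrier in electronic energy above the complex of the two partners at ωB97M-V/def2-TZVP//B3LYP-D3(BJ)/def2-SVP in the gas phase.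

Now press on to the atom pairs themselves, C4 with C9 and O6 with C2. How far apart do they stand next? 51% into the stretch of the path in which the bonds change, the electronic energy at B3LYP-D3(BJ)/def2-SVP in the gas phase stands at 17.4 kcal/mol above the complex of the two partners; C4-C9 is 2.06 Å long (bond order 0.47), O6-C2 is 2.00 Å long (0.42). Further on, what do the same two pairs show? 99% into that stretch the energy stands at -22.8 kcal/mol; C4-C9 is 1.56 Å long (bond order 0.95), O6-C2 is 1.43 Å long (0.98).

Careful, though: the point at 99% of that stretch is not the path's end: its energy stands 10.8 kcal/mol above the minimum at the product end of the path. For the whole step the calculation gives a -33.6 kcal/mol reaction energy in electronic energy between the minima at the two ends of the path at B3LYP-D3(BJ)/def2-SVP in the gas phase.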